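What happens to these two molecules in this step, and how high is its barrier?

Let us take it from the drawing, `CC(=O)[N-:2]/[N+:9](C)=[N:8]/C.COC[CH:7]=[CH2:3]>>COC[C@H:7]1[N:2](C(C)=O)[N:9](C)[N:8](C)[CH2:3]1`. The step drawn here, read from left to right, is a 1,3-dipolar cycloaddition of an azimine to an alkene. In the azimine, `CC(=O)[N-:2]/[N+:9](C)=[N:8]/C`, three nitrogens form a chain. The end atom N2 carries the negative formal charge and an acetyl group. The middle atom N9 carries the positive formal charge and a methyl group, and a double bond joins it to N8. N8, the other end of the chain, carries a second methyl group. In the alkene, `COC[CH:7]=[CH2:3]`, the double bond joins C7 and C3. C7 carries one hydrogen and the methoxymethyl group, and C3 is a methylene end with two hydrogens.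

Now read across the arrow. Each end atom of the chain meets one alkene carbon: N8-C3 forms, and N2-C7 forms. N8-N9 drops to a single bond, and C3-C7 drops to a single bond. The product, `COC[C@@H:7]1[CH2:3][N:8](C)[N:9](C)[N:2]1C(C)=O`, has a new five-membered ring of three nitrogens and two carbons, with no formal charge on any atom, and C7 is now a stereocentre.

Measured from the separated molecules, the two barriers share one level, B3LYP-D3(BJ)/def2-SVP, which also gave geometries and harmonic frequencies; each gas counts as ideal, 1 atm, 298.15 K; in this class two molecules meet at the saddle point. Zero-point energy, thermal enthalpy and entropy all change on the way up; the first two changes, and minus the temperature times the third, make the electronic barrier a free energy of activation. This step's barrier is 3.6 kcal/mol in electronic energy and 19.9 kcal/mol in free energy: a correction of +16.3 kcal/mol. The entropy term alone comes to +15.1 kcal/mol: at the saddle point two molecules move as one unit, and free motion has turned into vibration. Counted over 198 of the class's steps, the correction has a median of +15.4 kcal/mol; the middle four fifths reach from +14.1 kcal/mol to +16.4 kcal/mol; the step told here lies inside that range. On a further step of the class add 15.4 kcal/mol to the electronic barrier and keep a margin of 1.3 kcal/mol: that held in at least four of five counted steps. Here: 3.6 kcal/mol plus 15.4 kcal/mol makes 19.0 kcal/mol, against 19.9 kcal/mol computed: 0.9 kcal/mol apart, inside the margin. On the same geometries the more reliable ωB97M-V/def2-TZVP gives this step an electronic barrier of 12.2 kcal/mol.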